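Here is what the forecaster saw, and its first thought was that the ring on the left would be the electron-poor partner: `COC(=O)[c:9]1c(=O)o[cH:5][cH:2][cH:1]1.C[C:3](F)=[CH2:7]>>COC(=O)[C@:9]12C(=O)O[C@H:5]([CH:2]=[CH:1]1)[C@:3](C)(F)[CH2:7]2`. As drawn, from left to right, this step is a Diels-Alder reaction of a 2-pyrone with an alkene. Partner A is `COC(=O)[c:9]1[cH:1][cH:2][cH:5]oc1=O`, which bears C1, C2, C5 and C9, and partner B is `[CH2:7]=[C:3](C)F`, which bears C3 and C7.

You can read the rest off the drawing. C9 bears the ester group and sits next to the ring carbonyl. C5 is the ring carbon joined to oxygen. On partner B, C3 carries fluorine and a methyl group, and C7 is the methylene end. Two bonds must form, C9-C7 and C5-C3.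

Now put yourself in the forecaster's place. Which atom should find which first? The forecaster reasoned that the ester and the ring carbonyl would pull density out of partner A. It reasoned that fluorine and methyl would push density toward C7 and leave C3 with partial positive character. The forecaster expected C7 to make its first contact at C9, which it mistook for the carbon most directly depleted by the ester; in fact the ester makes C5 the electrophilic end of the diene. It expected C9-C7 to be well advanced at the transition state. What about C5-C3? The forecaster thought that this bond would stay considerably longer because C3 would be the poorer partner. It also thought that C3 would be slowed by carrying two substituents as it became quaternary.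

How high should the barrier be? The forecaster reasoned that losing the conjugated stabilization of the ring would raise the cost. It reasoned that the ester and the substituents on the alkene would lower that cost again. From these two effects the forecaster guessed one figure for the barrier. And the look of the transition state? The forecaster pictured the ring of partner A already bent at that point. It concluded that the transition state would be central.

Now you can open the calculation. What does the path look like overall? Along the path the bonds change in one stage.

Start with the distances. At the saddle point the calculation has a C9-C7 distance of 2.26 Å at the transition state. The forecast of 2.15 Å for C9-C7 is 0.11 Å shorter than the calculated value and counts as a hit. Over at the carbon next to the ring oxygen, the optimised structure has a C5-C3 distance of 2.15 Å. The forecast of 2.55 Å for C5-C3 is 0.40 Å longer than the calculated value. The guess that C5-C3 would stay considerably longer than C9-C7 does not hold: it is the shorter of the two. For scale, look at the finished bicycle, which has a C9-C7 distance of 1.57 Å at the product end of the path and a C5-C3 distance of 1.55 Å.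

Then the energy. How high is the climb? The level is ωB97X-D/def2-SVP//B3LYP-D3(BJ)/def2-SVP in the gas phase and the energies are given in electronic energy, unless something else is named; a barrier is counted from the separated molecules. The calculation gives a 21.2 kcal/mol barrier in electronic energy above the separated molecules at ωB97X-D/def2-SVP//B3LYP-D3(BJ)/def2-SVP in the gas phase. The blind forecast of 22.0 kcal/mol for the barrier in electronic energy above the separated molecules at ωB97X-D/def2-SVP//B3LYP-D3(BJ)/def2-SVP in the gas phase lies 0.8 kcal/mol over the calculated value and counts as a hit. For the whole step, the computed balance is a reaction energy in electronic energy between the separate, relaxed molecules of the two sides at ωB97X-D/def2-SVP//B3LYP-D3(BJ)/def2-SVP in the gas phase that comes to -33.4 kcal/mol.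

Next come the frontier orbitals of the two partners. The gap from the HOMO of partner B to the LUMO of partner A at B3LYP-D3(BJ)/def2-SVP, 4.5 eV, is smaller than the gap from the HOMO of partner A to the LUMO of partner B at B3LYP-D3(BJ)/def2-SVP, 7.4 eV.

One question remains, and it needs a yardstick. Bond orders are Wiberg bond orders in the IAO basis and charges are IAO charges, at B3LYP-D3(BJ)/def2-SVP. How far have the bonds come? The saddle point carries a bond order of 0.35 for C9-C7 at the transition state and a bond order of 0.38 for C5-C3. Inside the ring of partner A you find a bond order of 1.51 for C1-C2, a bond order of 1.32 for C9-C1 and a bond order of 1.33 for C2-C5. Partner B shows a bond order of 1.43 for C7-C3. Counted as progress, C9-C7 has covered 37% of the way to its product bond order, and C5-C3 has covered 41% of the way to its product bond order. On average the two forming bonds stand at 39% of their change in bond order.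

And where on the path does that place the saddle point? The blind forecast that the transition state would be central does not hold: the transition state is early.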